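Check what hangs on the reacting atoms in `c1csc([C:4]#[N+:3][O-:5])c1.OC[C:2]#[CH:9]>>OC[c:2]1[c:4](-c2cccs2)[n:3][o:5][cH:9]1`. On the left, C4 carries a thiophene ring and is tied to N3, which in turn carries O5; N3 bears a formal plus charge and O5 a formal minus charge. On the other partner, C2 carries the hydroxymethyl group, and C9, the other end of the triple bond, carries a hydrogen. On the right, those same atoms make up a five-membered ring: C2, C4, N3, O5 and C9. The thiophene ring and the hydroxymethyl group now stand on neighbouring ring carbons, and C9 keeps its hydrogen. Two bonds form, C4-C2 and O5-C9.

The step drawn here, read from left to right, is a 1,3-dipolar cycloaddition of a nitrile oxide to an alkyne.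

At the saddle point the reacting atoms form a ring of five atoms. That saddle point and the minima on both sides were optimised at B3LYP-D3(BJ)/def2-SVP, and each other level is a single-point energy on those structures. Anyone quoting a barrier for this step has two questions to settle. What barrier does each level give for this one saddle point? And how far does each number sit from the one at the geometry's own level?

Unless something else is named, an energy here is an electronic energy at B3LYP-D3(BJ)/def2-SVP in the gas phase and a barrier is counted from the separated molecules. The step comes with a barrier of 9.6 kcal/mol above the separated molecules, in electronic energy at B3LYP-D3(BJ)/def2-SVP in the gas phase. Keeping the structures, the calculation arrives at a barrier of 14.5 kcal/mol above the separated molecules, in electronic energy at B3LYP/6-31G(d)//B3LYP-D3(BJ)/def2-SVP in the gas phase. The next single point comes to a barrier of 13.3 kcal/mol above the separated molecules, in electronic energy at ωB97X-D/def2-SVP//B3LYP-D3(BJ)/def2-SVP in the gas phase. The remaining one comes to a barrier of 14.3 kcal/mol above the separated molecules, in electronic energy at ωB97X-D/6-311+G(d,p)//B3LYP-D3(BJ)/def2-SVP in the gas phase.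

What about the whole change, from the two starting molecules to `OCc1conc1-c1cccs1`? The geometry's own level has a -83.1 kcal/mol reaction energy between the separate, relaxed molecules of the two sides, in electronic energy at B3LYP-D3(BJ)/def2-SVP in the gas phase. The same structures yield a -79.9 kcal/mol reaction energy between the separate, relaxed molecules of the two sides, in electronic energy at B3LYP/6-31G(d)//B3LYP-D3(BJ)/def2-SVP in the gas phase. The next single point has a -89.5 kcal/mol reaction energy between the separate, relaxed molecules of the two sides, in electronic energy at ωB97X-D/def2-SVP//B3LYP-D3(BJ)/def2-SVP in the gas phase. The remaining one has a -83.3 kcal/mol reaction energy between the separate, relaxed molecules of the two sides, in electronic energy at ωB97X-D/6-311+G(d,p)//B3LYP-D3(BJ)/def2-SVP in the gas phase.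

Now back to the barrier, with each level set against the geometry's own number. In electronic energy in the gas phase, the change from B3LYP-D3(BJ)/def2-SVP to B3LYP/6-31G(d)//B3LYP-D3(BJ)/def2-SVP raises the barrier, counted from the separated molecules, by 4.9 kcal/mol. Next in line, in electronic energy in the gas phase, the change from B3LYP-D3(BJ)/def2-SVP to ωB97X-D/def2-SVP//B3LYP-D3(BJ)/def2-SVP raises the barrier, counted from the separated molecules, by 3.7 kcal/mol. And for the remaining single point, in electronic energy in the gas phase, the change from B3LYP-D3(BJ)/def2-SVP to ωB97X-D/6-311+G(d,p)//B3LYP-D3(BJ)/def2-SVP raises the barrier, counted from the separated molecules, by 4.7 kcal/mol.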